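The ethyl member: `CC/[CH:8]=[N+:4](/C)[CH2-:7].CC[C:1]#[C:2]C>>CC[C@@H:8]1[N:4](C)[CH2:7][C:2](C)=[C:1]1CC`. The methoxy member: `CC/[CH:8]=[N+:4](/C)[CH2-:7].CO[C:1]#[C:2]C>>CC[C@@H:8]1[N:4](C)[CH2:7][C:2](C)=[C:1]1OC`. As drawn, from left to right, either reaction is a 1,3-dipolar cycloaddition of an azomethine ylide to an alkyne.

The two structures differ at one position: C1 of the alkyne bears an ethyl group in the ethyl member and a methoxy group, attached through its oxygen, in the methoxy member. The other alkyne carbon, C2, carries a methyl group in both. The azomethine ylide is the same molecule in each reaction. Its nitrogen, N4, has a formal positive charge, carries a methyl group, and is double-bonded to C8 and single-bonded to C7. C8 bears an ethyl group and one hydrogen, and C7 is a methylene end with a formal negative charge. In both reactions two bonds form, C8-C1 and C7-C2, and none breaks. C8-N4 drops to a single bond, and C1-C2, a triple bond in the alkyne, is drawn as a double bond in the product. The changed group therefore stands directly on a reacting atom, C1, the partner of C8 in a new bond. Each product is a neutral amine with a five-membered ring of one nitrogen and four carbons. The ring keeps the ethyl group on C8, the methyl group on N4 and the methyl group on C2, and C1 retains the ethyl or methoxy group of its member.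

Both levels use one set of geometries, optimised at B3LYP-D3(BJ)/def2-SVP; a barrier means, for both members, the height above the separated molecules; the numbers compared are electronic energies in the gas phase; a gap is called only where it is larger than 1.0 kcal/mol. At M06-2X/def2-TZVP one finds a barrier of 5.8 kcal/mol for the ethyl member and of 3.9 kcal/mol for the methoxy member; the gap is 1.9 kcal/mol, and the lower barrier is the methoxy member's. The ethyl member's barrier stands at 5.0 kcal/mol and the methoxy member's at 3.2 kcal/mol at ωB97M-V/def2-TZVP: the two lie 1.8 kcal/mol apart, and the methoxy member has the lower barrier. Set against M06-2X/def2-TZVP, ωB97M-V/def2-TZVP moves the ethyl member's barrier by -0.8 kcal/mol and the methoxy member's by -0.7 kcal/mol; the gap, the methoxy member's barrier less the ethyl member's, goes from -1.9 kcal/mol to -1.8 kcal/mol: a move of 0.1 kcal/mol. Taking the counted pairs of the class together, 178 pairs of 177 reactions, the median size of a barrier's move is 0.8 kcal/mol, that of a gap's move 0.2 kcal/mol; 0.3 kcal/mol or less is the move of eight gaps in ten; 111 of the pairs have a gap that is called at M06-2X/def2-TZVP: at ωB97M-V/def2-TZVP the order is kept in 104 of these, turned round in none and too close to call in 7; this pair is among those counted. If a further pair of this class is in question, the gap at M06-2X/def2-TZVP stands for the gap at ωB97M-V/def2-TZVP, give or take 0.3 kcal/mol in eight cases of ten; the barriers themselves move at least twice as far: 0.8 kcal/mol in the median against 0.2 kcal/mol; these numbers leave aside how near either level comes to the truth. For this pair the gap's move is 0.1 kcal/mol: within the 0.3 kcal/mol that covers eight cases of ten; the order of the two holds, with the methoxy member the lower at M06-2X/def2-TZVP as at ωB97M-V/def2-TZVP.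

How often such an estimate holds was counted on some computed cases of the class; for further cases it may hold less often.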